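In `CCO[C@:8]1(C)[C:5](=O)[CH:4]=[C:6]1C>>CCO/[C:8](C)=[C:6](\C)[CH:4]=[C:5]=O` one bond has to break, C5-C8, and no bond forms between atoms that were not already joined. The remaining changes lie in bonds that stay: C5-C4 rises to a double bond, C6-C8 rises to a double bond, and C4-C6 drops to a single bond. The reactant is a cyclobutenone, a four-membered carbon ring with C5 as its carbonyl carbon, C4 and C6 joined by the ring double bond, and C8 as the saturated carbon between C6 and C5. C4 carries the one ring hydrogen, C6 a methyl group, and C8 an ethoxy group and a second methyl group. Once C5-C8 breaks, the same four carbons form an open chain in the order C8, C6, C4, C5, with C8 and C5 as its ends. C5 keeps its oxygen and loses a carbon neighbour, so its valence is made up by a double bond to C4, and the ketene unit appears, with C5 doubly bonded on both sides. C8 likewise loses a carbon neighbour and gains a double bond to C6. C4 and C6 each take on one new double bond, and the double bond between them is lost. Every substituent stays on its carbon. The drawn product is thus a vinylketene, and it has three double bonds where the reactant has two. C8 carries four different groups and is the one stereocentre of the reactant; in the product it is a doubly bonded carbon and the stereocentre is gone. In its place the product is drawn with a defined double-bond geometry: the ethoxy group on C8 stands cis to the methyl group on C6, and the methyl group on C8 stands cis to C4.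

Each number in a solvent rests on single points at the gas-phase geometries, in electronic energy at B3LYP-D3(BJ)/def2-SVP, and is set against the gas phase; the barrier is counted from the minimum at the reactant end of the path; up to 0.5 kcal/mol counts as about the same. The calculation finds a barrier of 24.4 kcal/mol in the gas phase for this ring opening. The conductor-like model raises the barrier by 1.7 kcal/mol in acetonitrile and raises it by 0.9 kcal/mol in toluene. SMD raises the barrier by 1.9 kcal/mol in acetonitrile and raises it by 1.1 kcal/mol in toluene. For each solvent the two continuum models, the conductor-like one and SMD, give barriers within 0.5 kcal/mol of each other. By charge is meant the IAO charge. The labelled atoms are the carbons of the drawn ring, with C5 the carbonyl carbon, C8 the carbon bearing the ethoxy group, C4 the carbon bearing the hydrogen and C6 the carbon bearing one methyl group: C5-C8 breaks, C5-C4 rises to a double bond, C6-C8 rises to a double bond, and C4-C6 drops to a single bond. The labelled atoms bear about as much charge, whatever its sign, at the transition state as at the reactant end of the path. Take 100 steps computed alike whose labelled atoms bear about as much charge, signs aside, at the transition state: acetonitrile in the conductor-like model lowers the barrier in 51 of them, leaves it about the same in 33 and raises it in 16; this step is among the 16 with the higher barrier; in SMD acetonitrile raises this step's barrier.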